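`[Pd+:2]<-1([CH2:5][CH2:3]c2c(C)c3c(sc(C(=O)N[C@@H](c4ncccc4)C)c3N)nc2C)<-[P:6](C)(CC[P:4]1(C)C)C`

Next to Pd2 sit the phosphorus atoms P4 and P6 and the alkyl carbon C5, as the step displays: `[Pd+:2]<-1([CH2:5][CH2:3]c2c(C)c3c(sc(C(=O)N[C@@H](c4ncccc4)C)c3N)nc2C)<-[P:6](C)(CC[P:4]1(C)C)C>>[PdH+:2]<-1<-2(<-[CH:3](c3c(C)c4c(c(C(=O)N[C@H](C)c5ncccc5)sc4nc3C)N)=[CH2:5]2)<-[P:6](C)(C)CC[P:4]1(C)C`. At the start Pd2 bears bis(dimethylphosphino)ethane. Coordinates and energies are those of OrbMol v2, a neural network potential. Behind C5 the chain continues to C3, which bears H3, a further hydrogen and an aromatic carbon of a pyridine ring. That pyridine ring carries a methyl group on either side of the point of attachment and is fused to a thiophene ring, and the fusion places the ring nitrogen beside the carbon that holds the ring sulfur. The thiophene ring holds an amino group and, on the carbon next to sulfur, a carboxamide. The amide nitrogen leads to a stereogenic carbon with a methyl group and a pyridine ring attached through its carbon next to nitrogen. This periphery keeps all its bonds through the step, and the drawn changes are confined to the atoms around the metal. The step is the loss of a beta hydrogen from a cationic palladium alkyl to the metal. In the drawing Pd2-H3 forms while C3-H3 breaks; C3 joins Pd2 as part of the bound alkene.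

The drawing leaves several questions open. Does anything else touch the metal at the start? At the start H3 and C3 are held by Pd2 in an agostic contact, which the drawing does not show. What lies across the metal from the moving groups, and does the set of ligands reorganise afterwards? On Pd2, C5 lies opposite P6 at the start and the former H3 opposite P4 at the end; rearranged forms were not computed. What is the total charge, and does an anion accompany the cation? The system holds a single positive charge overall, and no counterion was included.

The moving hydrogen comes first. In the reactant form C3-H3 is 1.17 Å, at the transition state 1.69 Å, and Pd2-H3 goes from 1.60 Å in the transition structure to 1.58 Å in the product form. The carbon framework follows. Pd2-C3 is 2.37 Å in the reactant form and 2.32 Å at the saddle point; Pd2-C5 runs from 2.03 Å in the reactant form to 2.15 Å at the saddle and to 2.29 Å in the product form. In the reactant form C5-C3 is 1.50 Å, at the transition state 1.41 Å, in the product form 1.37 Å. The phosphorus atoms answer across the metal. Pd2-P6 moves from 2.36 Å in the reactant form to 2.28 Å in the transition state and to 2.23 Å in the product form, while Pd2-P4 moves from 2.24 Å through 2.32 Å in the transition state to 2.35 Å. The chelate frame enters through one angle. At the transition state the angle C5-Pd2-P4 comes to 98°; it is 96° in the reactant form and 89° in the product form.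

The energies come last. OrbMol v2 approximates ωB97M-V/def2-TZVPD; a small network taught at that level on like steps corrected its electronic energies. Zero-point energy is missing from the electronic energies, and a hydrogen moves in this step. Barriers count from the starting minimum, in gas-phase electronic energy, save where noted. The step crosses a saddle point 6.2 kcal/mol above the start in electronic energy, with a free energy barrier of 5.7 kcal/mol at 298 K and one atmosphere (low modes treated after Grimme). The barrier rests on one initial conformer. Counted from the start, the final form is 2.2 kcal/mol higher in electronic energy, and in free energy at 298 K, the end minus the start is 3.0 kcal/mol. The thermal terms come from the potential without the correction.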